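We begin with what the forecaster could see: the structures, the bonds that change, and what was asked. Every number of the calculation stayed hidden from it. So we put on the board what it had in front of it: `O=[C:5]([NH2:1])[CH3:8].[CH2:7]=[CH2:4]>>[CH3:7][CH2:4][CH3:8].O=[C:5]=[NH:1]`. Partner A is `[CH3:8][C:5]([NH2:1])=O`, which bears N1, C5, C8 and H1, and partner B is `[CH2:7]=[CH2:4]`, which bears C4 and C7.

Let us read the left side slowly. C5 carries the oxygen, the nitrogen N1 and the methyl carbon C8, and N1 bears H1. Partner B is a plain double bond between C4 and C7. On the right side, C7 has taken H1 and C4 has taken C8, while the oxygen, C5 and N1 stand as a separate cumulated unit. Two bonds form, C7-H1 and C8-C4. Two bonds break, N1-H1 and C8-C5. Meanwhile C4-C7 drops to a single bond and N1-C5 rises to a double bond. Going round the labels, we see that N1, H1, C7, C4, C8 and C5 are the reacting atoms, and they form a ring of six atoms at the transition state.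

The forecaster reasoned that nothing here would make the step easy. It thought the C8-C5 bond and the N1-H1 bond were both strong, and it judged that the gain would be less than the spending. It reasoned that a heavy carbon fragment migrating across the ring should put the barrier above those of ordinary pericyclic steps. The forecaster concluded that the step should run uphill, and it inferred that the transition state should sit late. It argued that C8-C4 would have to be substantially formed before the system could relax. It expected H1 to be more than halfway across, with a fairly short C7-H1 bond and an N1-H1 bond stretched by a good margin.

Now we turn to the calculation. Before any height goes on the board, we fix the convention: unless something else is named, an energy here is an electronic energy at M06-2X/def2-TZVP on geometries from B3LYP-D3(BJ)/def2-SVP in the gas phase, and a barrier is counted from the separated molecules. One height on the board is an 81.8 kcal/mol barrier in electronic energy above the separated molecules at B3LYP-D3(BJ)/def2-SVP in the gas phase. The other is an 88.0 kcal/mol barrier in electronic energy above the separated molecules at M06-2X/def2-TZVP//B3LYP-D3(BJ)/def2-SVP in the gas phase. The blind forecast of 72.0 kcal/mol for the barrier in electronic energy above the separated molecules at M06-2X/def2-TZVP//B3LYP-D3(BJ)/def2-SVP in the gas phase lies 16.0 kcal/mol under the calculated value.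

Next we ask what each partner pays at the saddle point. The electronic distortion energy of partner B at B3LYP-D3(BJ)/def2-SVP in the gas phase, 22.2 kcal/mol, is smaller than that of partner A, 111.3 kcal/mol. Against those costs stands an electronic interaction energy of -51.6 kcal/mol between the two distorted partners at the transition state at B3LYP-D3(BJ)/def2-SVP in the gas phase.

Let us follow H1 across the ring. On the carbon side we have C7-H1 at 1.10 Å at the product end of the path and C7-H1 at 1.18 Å at the transition state. The forecast of 1.35 Å for C7-H1 is 0.17 Å longer than the calculated value. On the nitrogen side we have N1-H1 at 1.01 Å at the reactant end of the path and N1-H1 at 1.69 Å at the transition state. The forecast of 1.30 Å for N1-H1 is 0.39 Å shorter than the calculated value.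

The carbon skeleton comes next, and the optimised structure has C8-C4 at 2.14 Å and C8-C5 at 1.72 Å.

For the last question we need one more convention: by bond order is meant the Wiberg bond order in the IAO basis, at B3LYP-D3(BJ)/def2-SVP. Around the ring we note an N1-C5 bond order of 1.52 at the transition state and a C4-C7 bond order of 1.24. Now we ask how far each bond has come. C7-H1 stands at 73% of its change in bond order, and N1-H1 stands at 79% of its change in bond order. On the heavy atoms, C8-C4 stands at 39% of its change in bond order, and C8-C5 stands at 32% of its change in bond order. The four forming and breaking bonds have made 56% of their change in bond order on average. The blind forecast that the transition state would be late does not hold: the saddle point is central.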